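`n1cn(c2ncnc(c12)N)[C@@H]1OC2[C@@H](O[C@@]([C@@H](C(=O)O)O)([C@:7](OC)([NH+:4]3CCCC3)[O-:3])C=2)[C@H]1O.c1ccc[nH:2][c:9]1=[O:11]`

A: In the substrate, C7 bears four groups: a methoxy group, the negatively charged O3, a ring carbon of the sugar-like core, and the positively charged pyrrolidine nitrogen N4, which holds H4.

B: And the other partner?

A: The pyridone has H2 on its ring nitrogen N2. Next to N2 stands C9, which carries O11 as a carbonyl oxygen. Drawn in full, the step is `n1cn(c2ncnc(c12)N)[C@@H]1OC2[C@@H](O[C@@]([C@@H](C(=O)O)O)([C@:7](OC)([NH+:4]3CCCC3)[O-:3])C=2)[C@H]1O.c1ccc[nH:2][c:9]1=[O:11]>>[C@@H](C(O)=O)([C@]1(O[C@H]2[C@@H](O)[C@H](n3c4ncnc(c4nc3)N)OC2=C1)[C@:7]([N:4]1CCCC1)([OH:3])OC)O.[n:2]1[c:9]([OH:11])cccc1`.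

B: What has to change?

A: Two bonds form, O3-H2 and H4-O11, and two break, N4-H4 and N2-H2. In the products, O3 is a hydroxy group on C7, N4 is a neutral amine nitrogen, and C9 bears a hydroxy group on a pyridine ring.

A: The drawing shows a proton relay through 2-pyridone which converts a zwitterionic tetrahedral adduct into the neutral form.

B: So two hydrogens change partners in one step. At the transition state, does H2 stand nearer N2 or O3? Does H4 stand nearer N4 or O11? And what becomes of the carbon-oxygen bonds at C7 and C9?

A: The optimised saddle point shows an O3-H2 length of 1.14 Å and H4-O11 at 1.45 Å and N4-H4 at 1.11 Å and N2-H2 at 1.38 Å at the transition state. Beside it, the reactants have N4-H4 measuring 1.04 Å at the reactant end and an N2-H2 distance of 1.04 Å at the start of the path. In the products, the new bonds show O3-H2 at 1.00 Å at the product end and an H4-O11 distance of 1.00 Å at the path's product end.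

B: Now the bonding itself at the saddle point.

A: Bond orders are of Wiberg's kind, computed with GFN2-xTB. On the forming side, the calculation gives a bond order of 0.53 for O3-H2 at the saddle and a bond order of 0.23 for H4-O11. On the breaking side, it has a bond order of 0.67 for N4-H4 and a bond order of 0.33 for N2-H2.

B: O3 and O11 are the atoms that take up the hydrogens. What about their bonds to carbon?

A: Those two come out with a bond order of 1.11 for C7-O3 and a bond order of 1.35 for O11-C9.

B: Then the energy. How high is the saddle point?

A: For the energies, numbers mean gas-phase free energy (Grimme's treatment of low modes, at 298 K and 1 atm), counted from the starting minimum, save where noted; at the reactant end the molecules form one complex. A neural network potential named OrbMol v2 provided structures and energies. The calculation returns a barrier of 4.2 kcal/mol. One starting conformer underlies the barrier.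

B: And where does the step come out?

A: For the two sides, the computed result is a reaction energy that comes to 1.0 kcal/mol from one end of the path to the other, the products lying together as one complex. The potential approximates ωB97M-V in def2-TZVPD. The energy of the saddle point was lowered by three tenths of a kcal/mol, a shift fitted to DFT on steps of this kind.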